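Question: for the cycloaddition of `C=C/C=C/F` with `CC1=CCCC1=O`, how high is the barrier, and what does it become when other levels are applied to the same optimised structures?

Answer. Start with the groups on the reacting atoms. In the diene `F/[CH:6]=[CH:8]/[CH:7]=[CH2:5]` the fluorine sits on C6, one end of the four-carbon chain, while the other end, C5, is an unsubstituted methylene carbon. In the enone `C[C:9]1=[CH:4]CCC1=O` the ring double bond joins C9 and C4. C9 bears a methyl group and is bonded directly to the carbonyl carbon; C4 bears one hydrogen and is bonded to a ring methylene group. The product `C[C@@:9]12C(=O)CC[C@@H:4]1[C@@H:6](F)[CH:8]=[CH:7][CH2:5]2` tells which ends meet. C5-C9 forms, and C6-C4 forms, so the carbon with fluorine becomes the neighbour of C4, and C9 becomes a carbon with four carbon neighbours. Within the diene, C5-C7 drops to a single bond, C8-C6 drops to a single bond, and C7-C8 rises to a double bond. In the enone, C9-C4 drops to a single bond. At the saddle point the reacting atoms form a ring of six atoms, and its shape is exo.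

How high does this saddle point stand, and what does the reaction give back? One convention comes before any energy: the level is B3LYP-D3(BJ)/def2-SVP in the gas phase and the energies are given in electronic energy, unless something else is named; a barrier is counted from the separated molecules. The optimisation itself yields a barrier of 15.8 kcal/mol in electronic energy above the separated molecules at B3LYP-D3(BJ)/def2-SVP in the gas phase. For the balance between the two sides it yields a reaction energy of -38.2 kcal/mol in electronic energy between the separate, relaxed molecules of the two sides at B3LYP-D3(BJ)/def2-SVP in the gas phase.

What remains when the dispersion term is left away? The single points then show a barrier of 27.4 kcal/mol in electronic energy above the separated molecules at B3LYP/def2-SVP//B3LYP-D3(BJ)/def2-SVP in the gas phase. Beside it stands a reaction energy of -27.7 kcal/mol in electronic energy between the separate, relaxed molecules of the two sides at B3LYP/def2-SVP//B3LYP-D3(BJ)/def2-SVP in the gas phase. As for the term itself, at B3LYP-D3(BJ)/def2-SVP, in electronic energy, the D3(BJ) dispersion term lowers the barrier, counted from the separated molecules, by 11.5 kcal/mol.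

What does the remaining level say? Its single points show a barrier of 23.7 kcal/mol in electronic energy above the separated molecules at ωB97X-D/def2-TZVP//B3LYP-D3(BJ)/def2-SVP in the gas phase. The matching balance is a reaction energy of -38.9 kcal/mol in electronic energy between the separate, relaxed molecules of the two sides at ωB97X-D/def2-TZVP//B3LYP-D3(BJ)/def2-SVP in the gas phase. Set against the level of the geometry, in electronic energy in the gas phase, the change from B3LYP-D3(BJ)/def2-SVP to ωB97X-D/def2-TZVP//B3LYP-D3(BJ)/def2-SVP raises the barrier, counted from the separated molecules, by 7.8 kcal/mol.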